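The question is what the chair and the boat path of the rearrangement `FC(F)/[CH:9]=[CH:5]\[CH2:8][O:4][CH:1]=[CH2:6]>>FC(F)[C@H:9]([CH2:6][CH:1]=[O:4])[CH:5]=[CH2:8]` share, in what they differ, and how high the barrier is on each.

One bond forms, C6-C9, and one breaks, O4-C8. Around them the rest of the chain changes its bonding: C1-O4 rises to a double bond and C8-C5 rises to a double bond, while C6-C1 drops to a single bond and C5-C9 drops to a single bond. The reactant `FC(F)/[CH:9]=[CH:5]\[CH2:8][O:4][CH:1]=[CH2:6]` shows how the atoms are linked. O4 joins C1 to C8, C1 carries the terminal methylene C6, and C8 leads through C5 to C9, which bears the difluoromethyl group. The chain thus runs C6, C1, O4, C8, C5, C9, and its two ends are the atoms that join. In the product `FC(F)[C@H:9]([CH2:6][CH:1]=[O:4])[CH:5]=[CH2:8]`, C9 is bonded to C6, to C5 and to the carbon of the difluoromethyl group. C6 leads on to C1, which holds O4 as an aldehyde oxygen, and C5 carries C8 as a terminal methylene.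

Both paths start from this reactant, end in this product and share one list of changing bonds. On both, the reacting atoms form a ring of six atoms at the transition state. They go by two names, chair and boat.

Three questions are open. How far have the two bonds come at each transition state? How high is each barrier? And what sets the two transition states apart? For the progress of the bonds, the bond orders are of Wiberg's kind, in the IAO basis, at B3LYP-D3(BJ)/def2-SVP.

Take the chair path to its saddle point. The optimised structure has 2.34 Å for C6-C9 and 1.89 Å for O4-C8 at the chair transition state. In the calculation, the two forming and breaking bonds have made 41% of their change in bond order on average.

Now the boat path. Its saddle point shows 2.44 Å for C6-C9 and 1.94 Å for O4-C8 at the boat transition state. The computed progress is this: the two forming and breaking bonds have made 43% of their change in bond order on average.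

Where on the path do these structures stand? The transition state is central in both paths.

Next come the energies. Energies are given in electronic energy at ωB97M-V/def2-TZVP//B3LYP-D3(BJ)/def2-SVP in the gas phase, unless something else is named, and a barrier is counted from the reactant at its lowest located minimum. Setting the two paths side by side, the calculation finds that from the chair path to the boat path the barrier in electronic energy above the reactant at its lowest located minimum at ωB97M-V/def2-TZVP//B3LYP-D3(BJ)/def2-SVP in the gas phase goes up by 6.0 kcal/mol, from 33.1 kcal/mol to 39.1 kcal/mol. On the verdict, the chair path is favoured over the boat path, of the paths computed. A second set of energies allows the same comparison: the barrier in electronic energy above the reactant at its lowest located minimum at B3LYP-D3(BJ)/def2-SVP in the gas phase on the chair path, 28.4 kcal/mol, is lower than that on the boat path, 33.3 kcal/mol.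

What of the two ends of the reaction? Both paths lead to one product, and the reaction energy in electronic energy between the separate, relaxed molecules of the two sides at ωB97M-V/def2-TZVP//B3LYP-D3(BJ)/def2-SVP in the gas phase on the chair path, -20.8 kcal/mol, and that on the boat path, -20.8 kcal/mol, are about the same.

That leaves the transition states themselves, one question at a time. Which of the two bonds has come further on each path? At the chair transition state, O4-C8 is further along than C6-C9, and O4-C8 is further along than C6-C9 at the boat transition state.

How evenly do the two bonds change? Here the synchronicity at the chair transition state, 0.76, is larger than that at the boat transition state, 0.67.

How do the paths compare in overall progress? The mean share of their change in bond order that the two forming and breaking bonds have made at the chair transition state, 41%, and that at the boat transition state, 43%, are about the same.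

What of the breaking bond? O4-C8 at the boat transition state, 1.94 Å, is longer than that bond at the chair transition state, 1.89 Å.

And the forming bond? C6-C9 at the chair transition state, 2.34 Å, is shorter than that bond at the boat transition state, 2.44 Å.

Does the barrier go along with the C6-C9 distance at the transition state?

In this pair the lower barrier in electronic energy above the reactant at its lowest located minimum at ωB97M-V/def2-TZVP//B3LYP-D3(BJ)/def2-SVP in the gas phase goes with the shorter C6-C9 distance at the transition state.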